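I start with the drawing and read what sits on the reacting atoms. Here is the fluoro member: `F/[CH:7]=[CH:6]/[CH:1]=[CH2:9].O=C1C=C(F)C(=O)[CH:8]=[CH:4]1>>O=C1C=C(F)C(=O)[C@@H:8]2[C@H:7](F)[CH:6]=[CH:1][CH2:9][C@H:4]12`. The diene is `[CH2:9]=[CH:1]/[CH:6]=[CH:7]/F` and the dienophile is `O=C1[CH:4]=[CH:8]C(=O)C(F)=C1`. In the diene, C7 carries a fluorine. C6 and C1 are inner carbons with one hydrogen each. C9 is a bare methylene end. I turn to the dienophile. C8 and C4 are joined by a ring double bond, with one hydrogen on each. Each of them has a carbonyl carbon as its ring neighbour. The ring fluorine stands on the other double bond, on the carbon next to the carbonyl carbon that holds C8. So that fluorine sits off the reacting atoms.

Now the bonds. I pair C9 with C4 and C7 with C8. Two bonds form, C9-C4 and C7-C8. The reacting atoms make a ring of six atoms at the transition state. C1-C6 rises to a double bond. C9-C1 and C6-C7 drop to a single bond, and C4-C8 drops to a single bond as well. The product is `O=C1C(F)=CC(=O)[C@H:4]2[CH2:9][CH:1]=[CH:6][C@@H:7](F)[C@@H:8]12`. Its two rings share C4 and C8.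

Now the members. Only the group on C7 changes. The bromo member has the diene `[CH2:9]=[CH:1]/[CH:6]=[CH:7]/Br`, the methyl member has `[CH2:9]=[CH:1]/[CH:6]=[CH:7]/C` and the trifluoromethyl member has `[CH2:9]=[CH:1]/[CH:6]=[CH:7]/C(F)(F)F`. All four share the same dienophile. In the fluoro and bromo members a halogen atom is bonded directly to C7. In the methyl and trifluoromethyl members a carbon is bonded to C7. Every group stands on a reacting atom, on the end that goes to C8. C9 bears no group in any member. So the group stands at one of the two new bonds, C7-C8.

What would one expect from these structures? The forecaster reasoned that the diene's electron supply would govern the barrier, with the quinone as a strongly electron-poor partner. The forecaster thought that the size of the group near C7-C8 would count to a lesser degree. The forecaster reasoned that the methyl group would donate into the diene and stay small, so that member should have the lowest barrier. The forecaster judged that bromine would withdraw weakly but that its high-lying lone pairs would feed the diene. Bromo should come second. The forecaster thought that fluorine would withdraw harder and that its lone pairs would be too low in energy to make up for it. Fluoro should come third. The forecaster reasoned that the trifluoromethyl group would draw density from the diene with no lone pairs to give. That member should have the highest barrier.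

Now the energies. The level here is ωB97M-V/def2-TZVP//B3LYP-D3(BJ)/def2-SVP in the gas phase and the kind of energy electronic energy, save where another is named; a barrier is measured from the separated molecules. Across the four members the calculation spans a range of 5.1 kcal/mol between the lowest and the highest value of the barrier in electronic energy above the separated molecules at ωB97M-V/def2-TZVP//B3LYP-D3(BJ)/def2-SVP in the gas phase in the series. The blind forecast that the barriers would rise in the order the methyl member, the bromo member, the fluoro member and the trifluoromethyl member holds as far as the calculation tells them apart: in rising order of the barrier in electronic energy above the separated molecules at ωB97M-V/def2-TZVP//B3LYP-D3(BJ)/def2-SVP in the gas phase: the methyl member, 10.8 kcal/mol; the fluoro member, 13.4 kcal/mol, and the bromo member, 13.7 kcal/mol, about the same; the trifluoromethyl member, 15.9 kcal/mol.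

The reaction energies come next. In rising order of the reaction energy in electronic energy between the separate, relaxed molecules of the two sides at ωB97M-V/def2-TZVP//B3LYP-D3(BJ)/def2-SVP in the gas phase: the fluoro member, -45.6 kcal/mol; the bromo member, -44.4 kcal/mol; the methyl member, -42.3 kcal/mol, and the trifluoromethyl member, -42.3 kcal/mol, about the same. Does the reaction energy go along with the barrier here?

Among the four members, in two of the four pairs that differ in both, the lower barrier in electronic energy above the separated molecules at ωB97M-V/def2-TZVP//B3LYP-D3(BJ)/def2-SVP in the gas phase goes with the lower reaction energy between the separate, relaxed molecules of the two sides, in the other two with the higher: the two do not go one way together; in one further pair the barrier differs though the reaction energy does not.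

Now the distance C7-C8 at the transition state. In rising order of the length of C7-C8 at the transition state: the trifluoromethyl member, 2.32 Å, and the fluoro member, 2.35 Å, about the same; the bromo member, 2.41 Å; the methyl member, 2.55 Å. Does the C7-C8 distance go along with the barrier?

Among the four members, in every pair that differs in both, the lower barrier in electronic energy above the separated molecules at ωB97M-V/def2-TZVP//B3LYP-D3(BJ)/def2-SVP in the gas phase goes with the longer C7-C8 distance at the transition state; in one further pair the barrier differs though that distance does not.

The other forming bond is C9-C4, on the end that bears no group. The optimised structures have C9-C4 measuring 2.00 Å at the transition state of the methyl member and C9-C4 measuring 2.06 Å at the transition state of the bromo member. The remaining two have C9-C4 measuring 2.13 Å at the transition state of the fluoro member and C9-C4 measuring 2.16 Å at the transition state of the trifluoromethyl member. Does the C9-C4 distance go along with the barrier as well?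

Among the four members, in every pair that differs in both, the lower barrier in electronic energy above the separated molecules at ωB97M-V/def2-TZVP//B3LYP-D3(BJ)/def2-SVP in the gas phase goes with the shorter C9-C4 distance at the transition state; in one further pair the barrier differs though that distance does not.

By bond order is meant the Wiberg bond order in the IAO basis, at B3LYP-D3(BJ)/def2-SVP. How far has each new bond come in each member? I go through them one at a time, beginning with the fluoro member. C9-C4 has covered 40% of the way to its product bond order at the transition state of the fluoro member, and C7-C8 has covered 28% of the way to its product bond order. I take the bromo member now. C9-C4 has covered 45% of the way to its product bond order at the transition state of the bromo member, and C7-C8 has covered 27% of the way to its product bond order. The methyl member is my third. C9-C4 has covered 48% of the way to its product bond order at the transition state of the methyl member, and C7-C8 has covered 23% of the way to its product bond order. That leaves the trifluoromethyl member. C9-C4 has covered 38% of the way to its product bond order at the transition state of the trifluoromethyl member, and C7-C8 has covered 32% of the way to its product bond order. I place all four on the path. The transition state is early in all four members.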